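`O=[C:6]1[CH2:8][C@H:5](c2ccncc2)[O:4]1`

How does replacing the 4-pyridyl group on C5 by a 4-bromophenyl group change the loss of carbon dioxide from a four-membered lactone? The 4-pyridyl member is drawn as `O=[C:6]1[CH2:8][C@H:5](c2ccncc2)[O:4]1>>O=[C:6]=[O:4].c1cc([CH:5]=[CH2:8])ccn1`, and its partner in the comparison is the 4-bromophenyl lactone `O=[C:6]1[CH2:8][C@H:5](c2ccc(Br)cc2)[O:4]1`. Each reactant is a four-membered ring. In it, C5 carries the aryl group and a bond to O4, C6 is the carbonyl carbon, and C8 is a methylene group. The drawn products show that C8-C6 and C5-O4 break, while C8-C5 and O4-C6 each rise to a double bond. The one change sits directly on C5, an atom that loses its bond to O4.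

From the structures one would expect the group on C5 to matter. The forecaster reasoned that C5-O4 would break ahead of C8-C6. It reasoned that C5 would then carry partial positive charge of a benzylic kind. It expected the 4-bromophenyl ring to support that charge reasonably well through the lone pairs of the bromine. The forecaster thought the 4-pyridyl ring would destabilise that charge through strong electron withdrawal. The forecaster concluded that the 4-bromophenyl member should have the lower barrier. It guessed a size for the gap as well.

The level is ωB97M-V/def2-TZVP//B3LYP-D3(BJ)/def2-SVP in the gas phase and the energies are given in electronic energy, unless something else is named; a barrier is counted from the reactant at its lowest located minimum. The blind forecast that the 4-bromophenyl member would have the lower barrier holds: the barrier in electronic energy above the reactant at its lowest located minimum at ωB97M-V/def2-TZVP//B3LYP-D3(BJ)/def2-SVP in the gas phase for the 4-bromophenyl member, 39.2 kcal/mol, is lower than that for the 4-pyridyl member, 42.0 kcal/mol. As to the size of the difference, the blind forecast of 2.5 kcal/mol for the gap by which the 4-bromophenyl member would lie below the other, both barriers taken in electronic energy above the reactant at its lowest located minimum at ωB97M-V/def2-TZVP//B3LYP-D3(BJ)/def2-SVP in the gas phase, came out 0.3 kcal/mol too small, which counts as a hit. With the 4-bromophenyl group on C5 in place of the 4-pyridyl group, the barrier in electronic energy above the reactant at its lowest located minimum at ωB97M-V/def2-TZVP//B3LYP-D3(BJ)/def2-SVP in the gas phase of the 4-bromophenyl member lies 2.8 kcal/mol below that of the 4-pyridyl member.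

Now the two transition states. By bond order is meant the Wiberg bond order in the IAO basis, at B3LYP-D3(BJ)/def2-SVP. The bond to ask about next is C5-O4, which joins the carbon bearing the varied group to the ring oxygen. C5-O4 at the transition state of the 4-pyridyl member, 2.20 Å, is shorter than that bond at the transition state of the 4-bromophenyl member, 2.25 Å. The other breaking bond is C8-C6. The two members are about the same in the C8-C6 distance and the mean share of their change in bond order that the two breaking bonds have made, all at the transition state. Within each member the two breaking bonds can be compared directly. C5-O4 is further along than C8-C6 at the transition state of the 4-pyridyl member, while at the transition state of the 4-bromophenyl member, C8-C6 is less advanced than C5-O4. On how evenly the bonds change, the synchronicity at the transition state of the 4-pyridyl member, 0.63, is larger than that at the transition state of the 4-bromophenyl member, 0.57. The transition state is central in both members. For the end of the step, the reaction energy in electronic energy between the separate, relaxed molecules of the two sides at ωB97M-V/def2-TZVP//B3LYP-D3(BJ)/def2-SVP in the gas phase for the 4-pyridyl member, -10.2 kcal/mol, and that for the 4-bromophenyl member, -10.0 kcal/mol, are about the same. The barriers also stand at a second level, where the barrier in electronic energy above the reactant at its lowest located minimum at B3LYP-D3(BJ)/def2-SVP in the gas phase for the 4-bromophenyl member, 32.0 kcal/mol, is lower than that for the 4-pyridyl member, 35.2 kcal/mol.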